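`C[C:5]#[C:2]C.C[Si](C)(C)C[S:6][OH:1]>>C[Si](C)(C)C[S@:6](/[C:2](C)=[CH:5]/C)=[O:1]`

`C[C:5]#[C:2]C.COc1ccc([S:6][OH:1])cc1>>COc1ccc([S@@:6](/[C:2](C)=[CH:5]/C)=[O:1])cc1`

One class holds both reactions shown: taken from left to right as drawn, either one is a syn addition of a sulfenic acid to an alkyne over five centres, giving the vinyl sulfoxide.

One group is all that changes between the two structures: S6 carries a (trimethylsilyl)methyl group in the (trimethylsilyl)methyl member and a 4-methoxyphenyl group in the 4-methoxyphenyl member. Left-hand side of each: the alkyne, with C2 and C5 joined by a triple bond and a methyl group on each of them, plus the sulfenic acid, where S6 is bonded to O1 and O1 to H1. Right-hand side of each: one molecule, the vinyl sulfoxide. New there are C2-S6 and C5-H1, two bonds that form. O1-H1 is gone. C5-C2 is a triple bond on the left and a double bond on the right, and the sulfur-oxygen bond is single on the left and double on the right. The changed group stands on S6 on both sides, directly on an atom whose bonds change. In the (trimethylsilyl)methyl member a methylene carbon is bonded to S6, and silicon stands next to that carbon, two bonds from S6. In the 4-methoxyphenyl member a ring carbon is bonded to S6, and the methoxy oxygen stands on the ring carbon opposite it.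

Both reaction energies are defined alike: the difference between the separate, relaxed molecules of the two sides, with the left-hand side subtracted; the structures of reactants and products were optimised once, in the gas phase, and both media use them; what is compared throughout is the electronic reaction energy at B3LYP-D3(BJ)/def2-SVP; reaction energies are ranked with their signs, the more negative being the lower, and not ranked at 1.0 kcal/mol or less apart. For the reaction energy in the gas phase the calculation returns -24.9 kcal/mol for the (trimethylsilyl)methyl member and -22.7 kcal/mol for the 4-methoxyphenyl member: a difference of 2.2 kcal/mol, and the (trimethylsilyl)methyl member lies lower. The (trimethylsilyl)methyl member's reaction energy in a conductor-like polarizable continuum model of acetonitrile amounts to -24.0 kcal/mol, the 4-methoxyphenyl member's to -21.9 kcal/mol; the (trimethylsilyl)methyl member's reaction energy is the lower of the two, by 2.1 kcal/mol. The 4-methoxyphenyl member's reaction energy less the (trimethylsilyl)methyl member's equals the energy of an exchange on paper, in which the 4-methoxyphenyl member's reaction runs forwards and the (trimethylsilyl)methyl member's backwards. On going from the gas phase to the conductor-like model of acetonitrile the reaction energy of the (trimethylsilyl)methyl member shifts by +0.9 kcal/mol, the one of the 4-methoxyphenyl member by +0.8 kcal/mol; the difference between the two changes by 0.1 kcal/mol, from +2.2 kcal/mol to +2.1 kcal/mol. From 172 reactions of this class 217 pairs were formed and counted: the median sizes are 0.7 kcal/mol for the shift of a reaction energy and 0.5 kcal/mol for the change of a difference; in eight pairs out of ten the change stays at 0.9 kcal/mol or less; a lower member can be named in the gas phase in 144 pairs: in the conductor-like model of acetonitrile the same member is lower in 133, the other in none, and the call is too close in 11; this pair was itself counted. If the pair is a new one of this class, take the difference as it stands in the gas phase and use that value in the conductor-like model of acetonitrile: eight pairs out of ten stay within 0.9 kcal/mol; of the 144 ranked pairs the ranking survives in 133; the 0.5 kcal/mol of a difference compares with 0.7 kcal/mol for a reaction energy on its own: larger, though not double; the accuracy of the continuum model is not what these counts test. Carried over unchanged, this pair's difference would be off by 0.1 kcal/mol, within the 0.9 kcal/mol allowed; and the (trimethylsilyl)methyl member keeps the lower reaction energy from the gas phase to the conductor-like model of acetonitrile.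

How often such an estimate holds was counted on some computed cases of the class; for further cases it may hold less often.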